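What could the forecaster see, and what not? It was given the drawn structures, the bonds that change, the level and the medium; it saw no number of the calculation. So the first thing to ask is what the drawing itself settles. The step as drawn is `N#Cc1ccc([C@@H:3]([CH:7]=[CH2:4])[O:9][C:6](C(Cl)(Cl)Cl)=[NH:2])cc1>>N#Cc1ccc(/[CH:3]=[CH:7]/[CH2:4][NH:2][C:6](C(Cl)(Cl)Cl)=[O:9])cc1`. The step drawn here, read from left to right, is a [3,3]-sigmatropic rearrangement of an allylic imidate to an amide (the Overman type).

Read the left side atom by atom. C3 carries the aryl ring with its cyano group, the alkene C7 and C4, and O9. O9 leads to C6, which bears the trichloromethyl group and a double bond to N2. The chain N2, C6, O9, C3, C7, C4 has six atoms, so N2 can reach C4. Now the right side. N2-C4 forms and O9-C3 breaks. C6-O9 rises to a double bond and N2-C6 drops to a single bond. C3-C7 rises to a double bond and C7-C4 drops to a single bond.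

What can be reasoned from this alone? The forecaster mistakenly thought the trichloromethyl group would make N2 a good nucleophile toward C4; in fact this group withdraws electrons and makes N2 less nucleophilic. The forecaster reasoned that the aryl group on C3 would spread the partial positive character of the loosening carbon into the ring. It judged that the cyano group would damp this slightly. The forecaster argued that the aryl group should still lower the barrier. The forecaster reasoned that the step should be strongly exothermic because a carbon-oxygen double bond would replace a carbon-nitrogen double bond, and a conjugated alkene would form. The forecaster concluded that the transition state would be central. The forecaster expected N2-C4 to be still long at that point and O9-C3 to be stretched. It guessed a figure for each of these lengths and for the barrier.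

Each of those figures can now be tested. At the saddle point the reacting atoms form a ring of six atoms, a chair: they lie roughly as in the chair form of cyclohexane, not as in its boat form.

Take the bond that breaks: how far must O9-C3 stretch? The calculation starts from O9-C3 at 1.44 Å at the reactant end of the path and reaches O9-C3 at 2.00 Å at the transition state. The forecast of 2.02 Å for O9-C3 was 0.02 Å too long, which counts as a hit.

And the bond that forms? The optimised structure has N2-C4 at 2.37 Å. The forecast of 2.10 Å for N2-C4 was 0.27 Å too short. For scale, the path ends with N2-C4 at 1.45 Å at the product end of the path.

The next question calls for a second measure. Charges are IAO charges and bond orders are Wiberg bond orders in the IAO basis, at B3LYP-D3(BJ)/def2-SVP. How far has each bond come at the saddle point? The structure there has N2-C4 with a bond order of 0.21 at the transition state and O9-C3 with a bond order of 0.35. The four remaining ring bonds come next, with C6-O9 with a bond order of 1.36 and C3-C7 with a bond order of 1.32. Beside them stand N2-C6 with a bond order of 1.62 and C7-C4 with a bond order of 1.61.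

Those values need a scale of their own, the share of each change already made. N2-C4 has made 21% of its change in bond order, and O9-C3 has made 60% of its change in bond order. On average the two forming and breaking bonds stand at 41% of their change in bond order. The two bonds come with a synchronicity of 0.52 at the transition state. The blind forecast that the transition state would be central holds: the saddle point is central.

Does anything interrupt the path between its two ends? The path runs in one stage.

What happens to the charge on the two heteroatoms of the chain? At the reactant end stand O9 with a charge of -0.33 e at the reactant end of the path and N2 with a charge of -0.47 e. At the saddle point stand O9 with a charge of -0.45 e at the transition state and N2 with a charge of -0.45 e.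

That leaves the energy, and first the terms on which it is counted must be fixed. Unless something else is named, an energy here is an electronic energy at PBE0-D3(BJ)/def2-SVP on geometries from B3LYP-D3(BJ)/def2-SVP in the gas phase, and a barrier is counted from the minimum at the reactant end of the path. What separates the two ends of the path? The calculation arrives at a reaction energy of -25.3 kcal/mol in electronic energy between the minima at the two ends of the path at PBE0-D3(BJ)/def2-SVP//B3LYP-D3(BJ)/def2-SVP in the gas phase.

And how high is the saddle point itself? The answer is a barrier of 30.8 kcal/mol in electronic energy above the minimum at the reactant end of the path at PBE0-D3(BJ)/def2-SVP//B3LYP-D3(BJ)/def2-SVP in the gas phase. The blind forecast of 27.0 kcal/mol for the barrier in electronic energy above the minimum at the reactant end of the path at PBE0-D3(BJ)/def2-SVP//B3LYP-D3(BJ)/def2-SVP in the gas phase was 3.8 kcal/mol too low.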